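What changes between the two sides of this step, atom by atom, and how far apart do its two reaction energies lie?

Start with the groups on the reacting atoms, as drawn here: `C1CC1[N+:5](=[CH2:9])[O-:1].O=C(C(F)(F)F)[CH:8]=[CH2:4]>>O=C(C(F)(F)F)[C@H:8]1[CH2:9][N:5](C2CC2)[O:1][CH2:4]1`. As drawn, from left to right, this step is a 1,3-dipolar cycloaddition of a nitrone to an alkene. The nitrone `[CH2:9]=[N+:5]([O-:1])C1CC1` has a cyclopropyl group on N5, which bears a formal positive charge and a double bond to C9, a methylene end. O1, the other end of the dipole, bears a formal negative charge. The alkene `[CH2:4]=[CH:8]C(=O)C(F)(F)F` has its double bond between C8 and C4: C8 carries the trifluoroacetyl group, and C4 is a methylene end. On the right stands one molecule, `O=C([C@@H:8]1[CH2:4][O:1][N:5](C2CC2)[CH2:9]1)C(F)(F)F`. Two bonds form: C9-C8 joins the carbon end of the nitrone to the alkene carbon that bears the trifluoroacetyl group, and O1-C4 joins the nitrone oxygen to the methylene end of the alkene. C9-N5 drops to a single bond, and C8-C4 drops to a single bond. The new ring has five atoms, O1, N5, C9, C8 and C4, with the oxygen and the nitrogen side by side. As drawn, the formal charges on N5 and O1 are gone in the product. C8 now has four different groups and is drawn with one defined configuration.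

Both reaction energies are taken between the separate, relaxed molecules of the two sides, the reactant side's energy being taken off the product side's; the class is one in which two molecules become one; a single level serves throughout, B3LYP-D3(BJ)/def2-SVP in the gas phase, for geometries and harmonic frequencies too. In electronic energy the reaction energy is -27.9 kcal/mol, with zero-point energy -23.8 kcal/mol: this step's correction comes to +4.1 kcal/mol. The correction is a change in zero-point energy, the energy that every vibration keeps even at absolute zero: one molecule made from two has more vibrations than the two had together. Over 22,029 computed steps of every class in which two molecules become one (up to 28 non-hydrogen atoms), +4.5 kcal/mol is the median correction, and from +3.4 kcal/mol to +5.6 kcal/mol lie four in five; where no class is known, add 4.5 kcal/mol to the electronic reaction energy and keep a margin of 1.1 kcal/mol. That count is mostly of cycloadditions, though, and a whole class of any kind can lie outside its margin. Counting this class alone, 494 steps give a median correction of +4.2 kcal/mol, four in five between +3.6 kcal/mol and +4.7 kcal/mol; the step told here stands inside that range. To estimate the reaction energy with zero-point energy of a further step of this class, add 4.2 kcal/mol to its electronic reaction energy and allow 0.6 kcal/mol (how far that range reaches from its median); such a margin covers the correction alone and says nothing of how accurate either reaction energy is. Here the rule by the count of molecules yields -23.4 kcal/mol and the calculation -23.8 kcal/mol: a gap of 0.4 kcal/mol, inside that rule's margin of 1.1 kcal/mol. The class's rule on this step: -27.9 kcal/mol plus 4.2 kcal/mol gives -23.7 kcal/mol, 0.1 kcal/mol from the computed -23.8 kcal/mol, inside the class's margin of 0.6 kcal/mol; of the two the class's rule lands nearer.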